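`[NH:7]([c:2]1[cH:5]c(C)cc(C)c1)[C:3](=[O:6])[c:4]1c([nH]c([nH]1)=O)-c1cc(OC)c(OC)c(OC)c1`

Start with the rings. At the centre sits an imidazolone ring, its carbonyl carbon flanked by two ring nitrogens that each carry a hydrogen. One of its remaining carbons bears a trimethoxyphenyl ring through a direct ring-to-ring bond, and the other, C4, bears the amide carbon C3. That carbon holds O6 and is bonded to N7, which carries H7 and the dimethylphenyl ring through C2, with C5 as a ring carbon beside C2. The drawing: `[NH:7]([c:2]1[cH:5]c(C)cc(C)c1)[C:3](=[O:6])[c:4]1c([nH]c([nH]1)=O)-c1cc(OC)c(OC)c(OC)c1`. The moving part is C3-N7, which joins the imidazolone half of the molecule to the dimethylphenyl half. The step is a turn around the carbon-nitrogen bond of an N-aryl amide. The side of O6 is held by C2 in the starting form and by H7 in the final form. OrbMol v2 (a neural network potential) provided the energies and structures.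

The forecaster read the start as the ordinary trans secondary amide and the end as the cis form, with the dimethylphenyl ring pushed against the imidazolone ring and its trimethoxyphenyl neighbour. That end form was judged to cost energy, since the dimethylphenyl ring had to twist out of the amide plane and the weak contact between the hydrogen on C5 and O6 might be lost. The forecaster set aside the hydrogen on the imidazolone nitrogen beside C4, reasoning that it could reach O6 in both forms and that the term would cancel. For the barrier, the forecaster saw the amide's sharing of electrons across C3-N7 lost at the saddle, but from a weakened start: the nitrogen lone pair was partly drawn into the aryl ring, and the electron-rich imidazolone ring donated into the carbonyl. The twisted saddle was also thought able to win back some stabilisation as the lone pair turned toward the aryl ring, and in the gas phase nothing around the molecule favoured the starting form. The forecaster therefore put the barrier below that of a simple alkyl amide. For the axis, the forecaster pictured C3-N7 stretching from an amide value to a single-bond value, with the nitrogen going pyramidal at the saddle.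

Now for the calculation. Gas-phase electronic energy is meant, measured from the starting minimum. The path passes over a saddle point 10.9 kcal/mol above the start. The barrier comes from a single initial conformer. For the barrier the guess was 15.5 kcal/mol, 4.6 kcal/mol too high. The step ends 1.7 kcal/mol above its start, leaving 9.2 kcal/mol for the reverse step. For the end minus the start the guess was 4.0 kcal/mol, 2.3 kcal/mol too high.

C3-N7 is 1.37 Å in the starting form, 1.45 Å at the top of the barrier and 1.38 Å in the final form. On the axis at the transition state the forecaster gave 1.43 Å, which is 0.02 Å too short. The sum of the three bond angles at N7 goes from 359° in the starting form to about 335° at the top of the barrier and to 357° in the final form. The dihedral angle O6-C3-N7-H7 moves from about 170° through 70° at the top of the barrier to about 5°. In the starting form the torsion O6-C3-N7-C2 is about 0°, at the top of the barrier -57°, in the final form about -155°. At the top of the barrier both groups on N7 lean toward O6, one on each face of the carbonyl plane. C4-C3 turns as well on the way. At the top of the barrier C3-C4 reads 1.45 Å; it is 1.48 Å in the starting form and 1.47 Å in the final form. The group joined through N7-C2 turns as well. In the starting form the departure from flat about N7-C2 is about 15°, at the top of the barrier about 40°, in the final form about 35°. The potential was built to copy ωB97M-V with def2-TZVPD. The path above is the route the calculation followed. Only one of the two paths over the top was followed.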